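Which groups sit on or next to the reacting atoms in this reaction: `O=c1o[cH:1][cH:9][cH:6][cH:2]1.c1csc([CH:5]=[CH2:8])c1>>O=C1O[C@@H:1]2[CH:9]=[CH:6][C@H:2]1[C@@H:5](c1cccs1)[CH2:8]2`?

As drawn, from left to right, this step is a Diels-Alder reaction of a 2-pyrone with an alkene.

On the pyrone, C1 carries the ring oxygen and C2 carries the carbonyl carbon of the ester group, and each of the two holds one hydrogen. On the alkene, C5 carries a thiophene ring, joined through the ring carbon beside sulfur, and one hydrogen; C8 is a methylene end.

What are the two molecules on the left? The pyrone is a six-membered ring of five carbons and one oxygen, with a carbonyl oxygen outside the ring. The other molecule is a five-membered ring of four carbons and one sulfur, with a vinyl group attached.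

Which bonds change? Two bonds form: C2-C5 and C1-C8. No bond breaks as drawn. Within the pyrone ring, C2-C6 and C9-C1 each drop to a single bond, and C6-C9 rises to a double bond. In the alkene, C5-C8 drops to a single bond.

What stands on the right? The one product is a bicyclic lactone bearing the thiophene ring. C1 and C2 are its bridgeheads, linked by three bridges of two atoms each: C9 and C6; the ring oxygen and the carbonyl carbon; C8 and C5. The drawing gives a defined configuration at C1, C2 and C5.

By reaction energy is meant the difference between the separate, relaxed molecules of the two sides; one set of geometries, optimised at B3LYP-D3(BJ)/def2-SVP, serves both levels; electronic energies in the gas phase are used throughout. For this step the calculation gives a reaction energy of -24.5 kcal/mol at M06-2X/def2-TZVP and of -28.6 kcal/mol at ωB97M-V/def2-TZVP: the reaction energy shifts by -4.1 kcal/mol. Over 317 counted steps of this class, the shift has a median of -4.1 kcal/mol, eight of ten from -4.7 kcal/mol to -3.5 kcal/mol; among those counted, this step lies inside that span. For a further step of this class, the estimate of the reaction energy at ωB97M-V/def2-TZVP is the value at M06-2X/def2-TZVP less 4.1 kcal/mol, allowing 0.6 kcal/mol, that span's farthest reach from its median; the margin is on the shift between the two levels alone, not on how accurate either level is. On this step -24.5 kcal/mol less 4.1 kcal/mol gives -28.6 kcal/mol, which is the value computed at ωB97M-V/def2-TZVP to the tenth.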